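On the left of this drawing, `CC[C:5](=[O:7])[Si:4](C)(C)C>>CC[C:5][O:7][Si:4](C)(C)C`, you have an ethyl group and a trimethylsilyl group on one and the same carbonyl carbon. The step drawn here, read from left to right, is a 1,2-shift of silicon from carbon to oxygen in an acylsilane. Take the reactant atom by atom. What does C5 carry? It has three neighbours: the methylene carbon of the ethyl group, Si4, and O7, joined to it by a double bond. And Si4? It carries three methyl groups and C5, all by single bonds. O7 has C5 as its one neighbour. You will find no formal charge anywhere in the drawing, on either side, and the two sides hold the same atoms, so the product is an isomer of the reactant. Now, which bonds have to change? There are three, and all of them lie among the same three atoms. Si4-O7 forms. Si4-C5 breaks. C5-O7 drops to a single bond. What happens to the groups around them? The ethyl group stays on C5, and the three methyl groups stay on Si4. So what is new in the product, `CC[C:5][O:7][Si:4](C)(C)C`? Its new bond joins silicon to oxygen. O7 now bears two single bonds, one to Si4 and one to C5. Si4 now bears O7 as its fourth neighbour. C5 now bears only the ethyl group and O7, with no hydrogen on it: you are looking at an uncharged carbon with two neighbours, a carbene centre. Both barriers are electronic energies in the gas phase, counted from the reactant at its lowest located minimum, on geometries from B3LYP-D3(BJ)/def2-SVP. From B3LYP-D3(BJ)/def2-SVP to B3LYP-D3(BJ)/def2-TZVP this step's barrier goes from 37.8 kcal/mol to 34.3 kcal/mol: by -3.5 kcal/mol. Its class, 43 steps computed alike, has a median of -3.6 kcal/mol for that change, with eight of ten from -3.9 kcal/mol to -3.2 kcal/mol: this step lies inside that span. For a next step of this class computed alike: add the class's median to the barrier at B3LYP-D3(BJ)/def2-SVP and allow for 0.4 kcal/mol: in eight of ten or more of these steps the sum lay that near the barrier at B3LYP-D3(BJ)/def2-TZVP. For this step too the sum came within the allowance: 34.2 kcal/mol, 0.1 kcal/mol from its barrier at B3LYP-D3(BJ)/def2-TZVP; with nothing added the two barriers lie 3.5 kcal/mol apart; this step is itself among the 43 steps counted.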